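`O=[N+]([O-])c1ccc(-[c:2]2[o:1][c:3](=O)[s:9][n:7]2)o1`

The reactant is built on a five-membered ring. Around the ring run O1, C2, N7, S9 and C3. C2 bears a furan ring with a nitro group. C3 bears a carbonyl oxygen and stands between O1 and S9, while N7 joins C2 to S9. The reaction as drawn is `O=[N+]([O-])c1ccc(-[c:2]2[o:1][c:3](=O)[s:9][n:7]2)o1>>O=[C:3]=[O:1].O=[N+]([O-])c1ccc([C:2]#[N+:7][S-:9])o1`. As drawn, from left to right, this step is a loss of carbon dioxide from a 1,3,4-oxathiazol-2-one to a nitrile sulfide. Two bonds break, C2-O1 and S9-C3. C3 leaves with O1 and the carbonyl oxygen as carbon dioxide, while C2, N7 and S9 stay attached to the furan ring as the nitrile sulfide. The product side draws C2-N7 as a triple bond and C3-O1 as a double bond.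

The forecaster reasoned that forming carbon dioxide would supply the driving force. The forecaster judged that the nitrile sulfide would recover little of the energy spent on the two ring bonds. The forecaster expected the step to run downhill in electronic energy all the same. The nitrofuran ring on C2 should stabilise the developing nitrile sulfide and should help the transition state and the product. The forecaster pictured both ring bonds breaking together in one transition state.

Barriers are counted from the reactant at its lowest located minimum; unless something else is named they are given in electronic energy, in the gas phase, at ωB97M-V/def2-TZVP//B3LYP-D3(BJ)/def2-SVP. On the way from the ring to the two fragments, the calculation gives a barrier in electronic energy above the reactant at its lowest located minimum at ωB97M-V/def2-TZVP//B3LYP-D3(BJ)/def2-SVP in the gas phase that comes to 45.5 kcal/mol. The blind forecast of 33.0 kcal/mol for the barrier in electronic energy above the reactant at its lowest located minimum at ωB97M-V/def2-TZVP//B3LYP-D3(BJ)/def2-SVP in the gas phase was 12.5 kcal/mol too low.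

The next kind of energy brings in the vibrations. With zero-point energy included, the step has a barrier in electronic energy with zero-point energy above the reactant at its lowest located minimum at ωB97M-V/def2-TZVP//B3LYP-D3(BJ)/def2-SVP in the gas phase that comes to 43.4 kcal/mol. The enthalpy counterpart is a barrier in enthalpy above the reactant at its lowest located minimum at ωB97M-V/def2-TZVP//B3LYP-D3(BJ)/def2-SVP in the gas phase that comes to 43.9 kcal/mol. Harmonic vibrations at the standard pressure then yield a barrier in free energy (harmonic, 1 atm) above the reactant at its lowest located minimum at ωB97M-V/def2-TZVP//B3LYP-D3(BJ)/def2-SVP in the gas phase that comes to 42.3 kcal/mol. The treatment of low modes after Grimme places the entropy of each vibration between that of a harmonic oscillator and that of a free rotor, closer to the rotor the softer the vibration, while zero-point energy and enthalpy stay harmonic. This treatment yields a barrier in free energy (low modes after Grimme, 1 atm) above the reactant at its lowest located minimum at ωB97M-V/def2-TZVP//B3LYP-D3(BJ)/def2-SVP in the gas phase that comes to 42.6 kcal/mol. For the molar standard state, the same saddle point shows a barrier in free energy (harmonic, 1 M) above the reactant at its lowest located minimum at ωB97M-V/def2-TZVP//B3LYP-D3(BJ)/def2-SVP in the gas phase that comes to 42.3 kcal/mol and a barrier in free energy (low modes after Grimme, 1 M) above the reactant at its lowest located minimum at ωB97M-V/def2-TZVP//B3LYP-D3(BJ)/def2-SVP in the gas phase that comes to 42.6 kcal/mol.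

There remains the place where the step leads. The step ends with a reaction energy in electronic energy between the minima at the two ends of the path at ωB97M-V/def2-TZVP//B3LYP-D3(BJ)/def2-SVP in the gas phase that comes to 18.5 kcal/mol. It also carries a reaction energy in electronic energy between the minima at the two ends of the path at B3LYP-D3(BJ)/def2-SVP in the gas phase that comes to 7.2 kcal/mol. The two sides show a reaction energy in electronic energy between the separate, relaxed molecules of the two sides at ωB97M-V/def2-TZVP//B3LYP-D3(BJ)/def2-SVP in the gas phase that comes to 22.6 kcal/mol. The blind forecast of -6.0 kcal/mol for the reaction energy in electronic energy between the separate, relaxed molecules of the two sides at ωB97M-V/def2-TZVP//B3LYP-D3(BJ)/def2-SVP in the gas phase was 28.6 kcal/mol too low.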